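Question: for the rearrangement `C=[C:5]([C:6](=[NH2+])O[CH2-:8])[CH3:3]>>C=[C:5]=[C:6](N)O[CH2:8][CH3:3]`, follow the path from reactant to product and say where the transition state lies and how high the barrier is.

Two bonds carry the change as drawn. C8-C3 forms, and C3-C5 breaks. The reactant `C=[C:5]([C:6](=[NH2+])O[CH2-:8])[CH3:3]` has the methyl carbon C3 attached to C5, which also bears a terminal methylene group through a double bond and is joined to C6. C6 in turn holds an iminium nitrogen with a formal positive charge and an oxygen, and that oxygen carries the methylene carbon C8 with a formal negative charge. In the product `C=[C:5]=[C:6](N)O[CH2:8][CH3:3]` the methyl group stands on C8, giving an ethoxy group on C6, the formal charges are gone, the nitrogen is drawn as an amino group, and C5 is the middle carbon of an allene. C6-C5 rises to a double bond on the way. The methyl carbon C3 thus passes from C5 to C8, across the chain made of C5, C6, the oxygen and C8.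

What has to be answered is this. How do C8 and C3 stand to each other near the start of the stretch in which the bonds change, and what is the energy there? Where on that stretch does the transition state lie? How far have the two bonds to C3 come at that point? How high is the barrier?

Two conventions are needed for the answers. On energies, barriers are counted from the minimum at the reactant end of the path; unless something else is named they are given in electronic energy, in the gas phase, at B3LYP-D3(BJ)/def2-SVP. On bonding, bond orders are Wiberg bond orders in the IAO basis.

The place to look near the reactant end is the methyl carbon C3, with its bond to C5 and its distance to C8. The computed path shows that at 2% of the stretch of the path in which the bonds change the electronic energy at B3LYP-D3(BJ)/def2-SVP in the gas phase is 16.1 kcal/mol above the minimum at the reactant end of the path, with C8-C3 at 2.45 Å (bond order 0.06), C3-C5 at 1.56 Å (0.97).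

The next thing to look at is the top of the profile, and again the two contacts of C3. On its position, the transition state comes at 52% of the stretch of the path in which the bonds change. At this point C3 stands between its two partners: at 52% of the stretch of the path in which the bonds change the electronic energy at B3LYP-D3(BJ)/def2-SVP in the gas phase is 42.6 kcal/mol above the minimum at the reactant end of the path, with C8-C3 at 2.05 Å (bond order 0.50), C3-C5 at 1.94 Å (0.54).

How do the two bond changes compare at the saddle point? In the calculation C8-C3 and C3-C5 are about equally far along at the transition state. As to the position of the saddle point on the way from reactant to product, judged by how far the bond changes have come, the transition state is central. Is there any division of the path into separate parts? The bond orders answer that along the path the bonds change in one stage.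

There remains the height of the climb. For the migration of the methyl group the path's own level yields a barrier of 42.6 kcal/mol in electronic energy above the minimum at the reactant end of the path at B3LYP-D3(BJ)/def2-SVP in the gas phase. A single-point energy on the same geometries gives a barrier of 36.5 kcal/mol in electronic energy above the minimum at the reactant end of the path at ωB97M-V/def2-TZVP//B3LYP-D3(BJ)/def2-SVP in the gas phase.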